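`C/[C:7](C1CCCC1)=[S+:5]\[O-:3].FC(F)(F)[C:8]#[CH:9]>>C[C@:7]1(C2CCCC2)[S:5][O:3][C:8](C(F)(F)F)=[CH:9]1`

`C/[C:7](c1cccc(C(F)(F)F)c1)=[S+:5]\[O-:3].FC(F)(F)[C:8]#[CH:9]>>C[C@:7]1(c2cccc(C(F)(F)F)c2)[S:5][O:3][C:8](C(F)(F)F)=[CH:9]1`

Each of the two reactions drawn here, read from left to right, is a 1,3-dipolar cycloaddition of a sulfine (a thiocarbonyl oxide) to an alkyne.

What stays the same in the cyclopentyl member and the 3-(trifluoromethyl)phenyl member is the alkyne and the reacting core of the sulfine. The alkyne is a terminal one: C8 carries a trifluoromethyl group, and C9 carries the hydrogen. The sulfine brings a three-atom unit, with C7 double-bonded to S5 and S5 bonded to O3, drawn with a positive charge on S5 and a negative charge on O3. C7 also carries a methyl group in each member. Two bonds form: C7-C9 joins one end of the sulfine to the alkyne carbon with the hydrogen, and O3-C8 joins the other end to the alkyne carbon with the trifluoromethyl group. No bond is drawn as breaking. C7-S5 drops to a single bond, and the triple bond C9-C8 is left as a double bond.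

The one change is the remaining group on C7. In the cyclopentyl member it is a saturated ring of five carbons. In the 3-(trifluoromethyl)phenyl member it is a phenyl ring with a trifluoromethyl group at the meta position. Each of these groups is attached through a ring carbon directly to C7, an atom that gains a bond. Each product is a neutral five-membered ring of C7, S5, O3, C8 and C9, with sulfur and oxygen bonded to each other. C7 is a drawn stereocentre there, holding the methyl group and the changed group.

Both members' barriers are counted from the separated molecules; every barrier below is computed at B3LYP-D3(BJ)/def2-SVP in the gas phase; both kinds of energy rest on the geometries computed at B3LYP-D3(BJ)/def2-SVP, and the harmonic frequencies are computed there too; which barrier is the lower is said only for gaps over 1.0 kcal/mol; the free energies are for 298.15 K, each molecule taken as an ideal gas at 1 atm; from two separated molecules a barrier in free energy also counts the free motion that is lost when the two move as one at the saddle point, which the electronic energy leaves out.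

For the cyclopentyl member the barrier in electronic energy is 11.6 kcal/mol, for the 3-(trifluoromethyl)phenyl member it is 10.7 kcal/mol: the two lie 0.9 kcal/mol apart, too close to call.

In free energy the barrier is 25.7 kcal/mol for the cyclopentyl member and 24.3 kcal/mol for the 3-(trifluoromethyl)phenyl member; the gap is 1.4 kcal/mol, and the lower barrier is the 3-(trifluoromethyl)phenyl member's.

From electronic energy to free energy the cyclopentyl member's barrier moves by +14.1 kcal/mol and the 3-(trifluoromethyl)phenyl member's by +13.6 kcal/mol; with its sign, as the 3-(trifluoromethyl)phenyl member's barrier less the cyclopentyl member's, the gap reads -0.9 kcal/mol and then -1.4 kcal/mol: a move of 0.5 kcal/mol.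

Over 562 counted pairs, made of 457 reactions of this class, the median size of a barrier's move is 13.5 kcal/mol, that of a gap's move 0.4 kcal/mol; 0.7 kcal/mol or less is the move of eight gaps in ten; among the 276 pairs with a called gap in electronic energy the order is the same in free energy for 221, the other way round for none and too close to call for 55; the count takes in this pair too.

As for a further pair of this class, the gap in free energy is usually found within 0.7 kcal/mol of the gap in electronic energy; a barrier by itself moves by 13.5 kcal/mol in the median, at least twice as far as a gap (0.4 kcal/mol); what is counted is what the change of the kind of energy does to a pair's gap, not the error of the harmonic treatment.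

This pair's gap moves by 0.5 kcal/mol, within the allowance of 0.7 kcal/mol; and an order that cannot be called in electronic energy is called in free energy: the lower barrier is the 3-(trifluoromethyl)phenyl member's.

How often such an estimate holds was counted on some computed cases of the class; for further cases it may hold less often.

A basis as small as def2-SVP describes oxidised sulfur poorly. Outside that comparison, on the same geometries, the more reliable ωB97M-V/def2-TZVP gives electronic barriers of 21.2 kcal/mol for the cyclopentyl member and 19.5 kcal/mol for the 3-(trifluoromethyl)phenyl member.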